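Let us write up what has to be made and broken in `C/[CH:2]=[CH:10]/c1ccccc1Cl.C[C:1](=[O:3])[O:8][OH:4]>>C[C@H:2]1[C@H:10](c2ccccc2Cl)[O:4]1.C[C:1]([OH:3])=[O:8]`: C2-O4, C10-O4 and H4-O3 form, O4-H4 and O4-O8 break. The step drawn here, read from left to right, is an epoxidation of an alkene by a peracid (the Prilezhaev reaction).

We take the partners one at a time, slowly. In `C/[CH:2]=[CH:10]/c1ccccc1Cl` C2 carries the methyl group, C10 carries the chlorophenyl ring, and a double bond joins the two. In `C[C:1](=[O:3])[O:8][OH:4]` the chain runs from C1 through O8 to O4, O4 holds H4, and O3 is the carbonyl oxygen on C1. The right-hand side holds a three-membered ring in `C[C@@H]1O[C@H]1c1ccccc1Cl`. In `C[C@H:2]1[C@H:10](c2ccccc2Cl)[O:4]1` O4 bridges C2 and C10, and in `C[C:1]([OH:3])=[O:8]` the former H4 sits on O3. From the drawing alone we can also read three further changes: C2-C10 drops to a single bond, O8-C1 rises to a double bond, and C1-O3 drops to a single bond. So O4 starts on O8 and H4 and ends on C2 and C10, while H4 passes to O3. What stays open for us is where the saddle lies and how these changes are spaced along the way.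

We need two agreements on the board. For the energies, unless something else is named, barriers are counted from the complex of the two partners and given in electronic energy, in the gas phase, at B3LYP-D3(BJ)/def2-SVP. For the bonds, bond orders are Wiberg bond orders in the IAO basis.

Now we walk the path from the reactant end toward the product end. Let us look at O4, and at its distances to C2 and C10. The point at 3% of the stretch of the path in which the bonds change has an electronic energy at B3LYP-D3(BJ)/def2-SVP in the gas phase of 9.7 kcal/mol above the complex of the two partners, with 2.31 Å for C2-O4 (bond order 0.07), 2.53 Å for C10-O4 (0.05), 1.74 Å for H4-O3 (0.10), 0.99 Å for O4-H4 (0.75), 1.51 Å for O4-O8 (0.89).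

Where does the transition state lie? The transition state comes at 32% of the stretch of the path in which the bonds change. How high does it stand? The calculation puts the climb at a barrier of 18.0 kcal/mol at B3LYP-D3(BJ)/def2-SVP in the gas phase, in electronic energy, above the complex of the two partners. Beside it stands a barrier of 28.1 kcal/mol at ωB97M-V/def2-TZVP//B3LYP-D3(BJ)/def2-SVP in the gas phase, in electronic energy, above the complex of the two partners. And how far have the forming and breaking bonds come at that saddle? At the transition state the several forming and breaking bonds stand, on average, at 25% of their change in bond order; under 40% counts as early and over 60% as late, so it is early; the per cent of the stretch measures something else, the place on the way.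

Do the two new bonds at O4 change together or one after the other? Along the path C2-O4 changes before C10-O4. For the two carbons, C2-O4 is half changed at 39% of the stretch of the path in which the bonds change, and C10-O4 is half changed at 72% of that stretch. What about the two bonds that O4 has to give up? Along the path O4-O8 changes before O4-H4. And how do the two bonds at H4 relate to each other? Along the path H4-O3 and O4-H4 change together. Along the path the bonds change in one stage.

Now H4 and C10 are the atoms to watch, with O8 at its distance from O4. The point at 75% of the stretch of the path in which the bonds change has an electronic energy at B3LYP-D3(BJ)/def2-SVP in the gas phase of 1.3 kcal/mol below the complex of the two partners, with 1.47 Å for C2-O4 (bond order 0.87), 1.93 Å for C10-O4 (0.48), 1.50 Å for H4-O3 (0.28), 1.10 Å for O4-H4 (0.58), 2.24 Å for O4-O8 (0.09). At 75% of that stretch the path is not yet at its end: the energy there lies 54.0 kcal/mol above the minimum at the product end of the path. In the calculation the step carries a -55.3 kcal/mol reaction energy at B3LYP-D3(BJ)/def2-SVP in the gas phase, in electronic energy, between the minima at the two ends of the path.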